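`C[C:6]1=[C:1](Cl)[CH2:9][N:5]=[N:8][CH2:2]1`

Chlorine sits on C1 and a methyl group on C6, the two carbons of the ring's carbon-carbon double bond: `C[C:6]1=[C:1](Cl)[CH2:9][N:5]=[N:8][CH2:2]1>>C[C:6]([C:1](Cl)=[CH2:9])=[CH2:2].[N:5]#[N:8]`. The step drawn here, read from left to right, is a retro-Diels-Alder loss of dinitrogen from a 3,6-dihydropyridazine to a diene.

The reactant is a ring of six atoms, running C6, C1, C9, N5, N8, C2 and back to C6. C6 and C1 share the carbon-carbon double bond, and N5 and N8 share the nitrogen-nitrogen double bond. Between these two double bonds stand two methylene groups, C9 and C2, each with two hydrogens and no substituent. C9 is joined to C1, the carbon with the chlorine, and to N5. C2 is joined to C6, the carbon with the methyl group, and to N8. Neither nitrogen carries anything beyond its two ring neighbours.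

One molecule goes in and two come out. Two bonds break, C9-N5 and C2-N8, both carbon-nitrogen single bonds, and the ring is opened at those two places. No bond forms between atoms that were unconnected in the reactant; every other change is in the order of a bond already there. N8-N5 rises to a triple bond, and that pair of atoms is the dinitrogen. C9-C1 rises to a double bond, C6-C2 rises to a double bond, and C1-C6 drops to a single bond. The new organic molecule is an open chain of four carbons with a methylene end at C9 and another at C2, and its two inner carbons bear the chlorine and the methyl group. Neither product holds a ring.

Counted from the reactant at its lowest located minimum; in this class one molecule passes through the saddle point; all at B3LYP-D3(BJ)/def2-SVP in the gas phase, the geometries and harmonic frequencies too. Vibrations keep half a quantum each even at absolute zero: the zero-point energy; its change on the way to the saddle point goes into the barrier. This reaction's barrier: 11.5 kcal/mol in electronic energy, 9.6 kcal/mol with zero-point energy; the correction is -1.9 kcal/mol. In the 337 reactions counted for this class the median correction is -1.8 kcal/mol, four in five from -2.0 kcal/mol to -1.6 kcal/mol. What to try on a further reaction of the class: take off 1.8 kcal/mol, allow a margin of 0.2 kcal/mol; at least four cases in five stayed inside that. Here: 9.7 kcal/mol with the median correction, 9.6 kcal/mol by the calculation: 0.1 kcal/mol apart, inside the margin.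

How often such an estimate holds was counted on some computed cases of the class; for further cases it may hold less often.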